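How far off is a forecast of this step if it is made from the structures alone?

Let us take that patiently, beginning with what the forecaster had. It saw the structures, the bonds that change, the level and the medium, and it saw none of the calculation's numbers. The reaction as drawn is `C[NH+:9](C)/[C:5]([S-])=[N:3]/c1ccccc1.[OH2:1]>>C[N:9](C)[C:5](=S)[NH:3]c1ccccc1.[OH2:1]`. As drawn, from left to right, this step is a proton transfer step of an addition of a nitrogen nucleophile to a heterocumulene (the proton moves in the zwitterion over one relay molecule). Partner A is `C[NH+:9](C)/[C:5]([S-])=[N:3]/c1ccccc1`, which bears H9, N3, C5 and N9, and partner B is `[OH2:1]`, which bears O1 and H1.

Read the labels slowly, because they carry the whole argument. In partner A the nitrogen N9 bears two methyl groups and H9, and it has a formal positive charge. The sulfur on C5 has a formal negative charge, and N3 bears the phenyl ring. Partner B brings O1 and H1. The H9-O1 and N3-H1 bonds form, and the H9-N9 and O1-H1 bonds break.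

Now the forecaster's line of thought. The forecaster reasoned that a neutral thiourea should lie far below a charge-separated form. It concluded that a step running so strongly downhill should have an early transition state. Only modest motion of the protons would be needed to reach the saddle point. The forecaster expected H1 to have moved only partway from O1 toward N3. The N3-H1 distance should still be somewhat above a covalent length, and the O1-H1 distance should be only slightly stretched from that of a normal water molecule. The forecaster argued that the barrier should come from reorganising the contacts around the water and not from breaking strong bonds.

That ends the forecast, so we can turn to the calculation and go through it one item at a time. It locates a saddle point with a single imaginary frequency of 675i cm-1. In that mode, O1-H1 makes up 52% of the stretching of the four forming and breaking bonds in the imaginary mode, and N3-H1 makes up 36% of the stretching of the four forming and breaking bonds in the imaginary mode.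

Start with the proton that travels from the water onto the nitrogen. The path ends with an N3-H1 distance of 1.03 Å at the product end of the path, and the saddle point has an N3-H1 distance of 1.18 Å at the transition state. The forecast of 1.35 Å for N3-H1 was 0.17 Å too long. The same proton also has a bond to leave behind. The path starts from an O1-H1 distance of 0.99 Å at the reactant end of the path, and the saddle point has an O1-H1 distance of 1.34 Å at the transition state. The forecast of 1.12 Å for O1-H1 was 0.22 Å too short.

The other proton comes next. The path starts from an H9-N9 distance of 1.04 Å at the reactant end of the path, and the saddle point has an H9-N9 distance of 1.12 Å at the transition state. H9-N9 at the transition state, 1.12 Å, is shorter than N3-H1, 1.18 Å. On the water's side, the saddle point has an H9-O1 distance of 1.48 Å at the transition state, and the path ends with an H9-O1 distance of 0.97 Å at the product end of the path.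

Distances alone leave open how far each bond has come, so we need a second measure. Here, by bond order is meant the Wiberg bond order in the IAO basis, by charge the IAO charge, at B3LYP-D3(BJ)/ma-def2-SVP (with p functions on hydrogen). For the two forming bonds the calculation has N3-H1 with a bond order of 0.55 at the transition state and H9-O1 with a bond order of 0.25. For the two breaking bonds it has O1-H1 with a bond order of 0.33 and H9-N9 with a bond order of 0.63. The bonds to C5 stand with N3-C5 with a bond order of 1.47 and N9-C5 with a bond order of 0.90. Expressed as progress, N3-H1 stands at 62% of its change in bond order, and O1-H1 stands at 61% of its change in bond order. For the proton on the other side, H9-O1 stands at 21% of its change in bond order, and H9-N9 stands at 19% of its change in bond order. On average the four forming and breaking bonds stand at 41% of their change in bond order. The blind forecast that the transition state would be early does not hold: the transition state is central.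

The charges can be read along the same path. For the oxygen, the path starts with O1 with a charge of -0.75 e at the reactant end of the path, and the saddle point has O1 with a charge of -0.87 e at the transition state. For the nitrogen that receives H1, the path starts with N3 with a charge of -0.33 e at the reactant end of the path, and the saddle point has N3 with a charge of -0.23 e at the transition state.

Only now do we come to energies. For these, the level is ωB97M-V/def2-TZVP//B3LYP-D3(BJ)/ma-def2-SVP (with p functions on hydrogen) in a conductor-like polarizable continuum model of water and the energies are given in electronic energy, unless something else is named; a barrier is counted from the complex of the two partners; the geometries were optimised in that medium too. Between the two ends of the path lies a -12.0 kcal/mol reaction energy in electronic energy between the minima at the two ends of the path at ωB97M-V/def2-TZVP//B3LYP-D3(BJ)/ma-def2-SVP (with p functions on hydrogen) in a conductor-like polarizable continuum model of water.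

The energy of the saddle point can be looked at partner by partner. Here, the electronic distortion energy of partner A at B3LYP-D3(BJ)/ma-def2-SVP (with p functions on hydrogen) in a conductor-like polarizable continuum model of water, 6.0 kcal/mol, is smaller than that of partner B, 40.4 kcal/mol. Between the partners the calculation has an electronic interaction energy of -44.3 kcal/mol between the two distorted partners at the transition state at B3LYP-D3(BJ)/ma-def2-SVP (with p functions on hydrogen) in a conductor-like polarizable continuum model of water. The medium enters as well: going from the gas phase to a conductor-like polarizable continuum model of water at B3LYP-D3(BJ)/ma-def2-SVP (with p functions on hydrogen), both on the geometries optimised in a conductor-like polarizable continuum model of water, in electronic energy, raises the barrier, counted from the separated molecules, by 13.8 kcal/mol.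

The height of the barrier itself remains. On the geometries optimised at B3LYP-D3(BJ)/ma-def2-SVP (with p functions on hydrogen), the saddle point's and those of the minima on both sides, the barrier in electronic energy above the complex of the two partners in a conductor-like polarizable continuum model of water comes to 9.2 kcal/mol at B3LYP-D3(BJ)/ma-def2-SVP (with p functions on hydrogen), 10.2 kcal/mol at B3LYP-D3(BJ)/def2-TZVP, 9.5 kcal/mol at PBE0-D3(BJ)/def2-TZVP, 12.7 kcal/mol at ωB97X-D/def2-TZVP and 13.1 kcal/mol at ωB97M-V/def2-TZVP. The blind forecast of 6.0 kcal/mol for the barrier in electronic energy above the complex of the two partners at ωB97M-V/def2-TZVP//B3LYP-D3(BJ)/ma-def2-SVP (with p functions on hydrogen) in a conductor-like polarizable continuum model of water was 7.1 kcal/mol too low.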